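`C[N:7]1[C:8](=[O:6])[C:2](=O)[CH:5]=[C:9]1c1ccc(C(=O)C(F)(F)F)cc1`

You have two bonds to find in this reaction, N7-C8 and C8-C2, both of them marked to break: `C[N:7]1[C:8](=[O:6])[C:2](=O)[CH:5]=[C:9]1c1ccc(C(=O)C(F)(F)F)cc1>>C/[N:7]=[C:9](\c1ccc(C(=O)C(F)(F)F)cc1)[CH:5]=[C:2]=O.[C-:8]#[O+:6]`. The step drawn here, read from left to right, is a loss of carbon monoxide from a pyrrole-2,3-dione to an imidoylketene.

Start with the reactant, `C[N:7]1[C:8](=[O:6])[C:2](=O)[CH:5]=[C:9]1c1ccc(C(=O)C(F)(F)F)cc1`. What do you see? A five-membered ring of N7, C8, C2, C5 and C9. N7 carries a methyl group and is joined to C8 and C9. C8 is a carbonyl carbon with O6 on it, and its neighbour C2 is a second carbonyl carbon. C5 carries one hydrogen and stands in a double bond to C9. C9 carries a phenyl ring, and that phenyl ring has a trifluoroacetyl group para to C9.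

Which atoms come away? C8 and O6, cut from the ring at both bonds of C8 to its ring neighbours. C8-O6, a double bond in the reactant, is drawn as a triple bond in `[C-:8]#[O+:6]`, with a formal negative charge on C8 and a formal positive charge on O6.

And what remains? In `C/[N:7]=[C:9](/[CH:5]=[C:2]=O)c1ccc(C(=O)C(F)(F)F)cc1` the five-membered ring is open. N7-C9 rises to a double bond. C5-C9 drops to a single bond. C2-C5 rises to a double bond. You can now read C2 as the central carbon of the ketene, with double bonds to C5 and to its oxygen. N7 and C2 are the two ends of an open chain running through C9 and C5.

Barriers are told in electronic energy, at B3LYP-D3(BJ)/def2-SVP; every structure stays as optimised in the gas phase; a solvent model changes the energy alone; barriers are heights above the reactant at its lowest located minimum. For this step a barrier of 44.8 kcal/mol in the gas phase stands beside one of 47.6 kcal/mol in a conductor-like polarizable continuum model of toluene: a change of +2.8 kcal/mol. Looking at all 245 counted steps of this class, the barrier shifts by a median of +2.8 kcal/mol, in eight of ten steps by +2.1 kcal/mol to +3.2 kcal/mol; this step is one of the counted; it lies within that span. When a further step of the class is taken up, the estimate of the barrier in the conductor-like model of toluene is the value in the gas phase plus 2.8 kcal/mol, in most cases within 0.7 kcal/mol (so far does the span reach from its median); no error of a continuum model is in that margin, only the spread of the shift. Put to this step, the rule gives 44.8 kcal/mol plus 2.8 kcal/mol, or 47.6 kcal/mol: to the tenth the barrier computed in the conductor-like model of toluene; the barrier in the gas phase, left as it is, lies 2.8 kcal/mol from the value computed in the conductor-like model of toluene.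

How often such an estimate holds was counted on some computed cases of the class; for further cases it may hold less often.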